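`CC[c:8]1o[cH:9][cH:5][cH:3]1.C[N:7]=[O:1]>>CC[C@@:8]12O[C@@H:9]([CH:5]=[CH:3]1)[O:1][N:7]2C`

`Cl[c:8]1o[cH:9][cH:5][cH:3]1.C[N:7]=[O:1]>>C[N:7]1[C@@:8]2(Cl)O[C@H:9]([CH:5]=[CH:3]2)[O:1]1`

The pair shown is made of two reactions of a single class: each time, from left to right as drawn, a hetero-Diels-Alder reaction of a diene with a heterodienophile.

One swap on C8: the ethyl member carries an ethyl group there, the chloro member a chlorine atom. Left-hand side, ethyl member: a furan ring with the ethyl group on C8, plus nitrosomethane. Left-hand side, chloro member: a furan ring with the chlorine atom on C8, plus nitrosomethane. Going round the furan ring: C8, the ring oxygen, C9, C5, C3. Right-hand side, each time: one bicyclic molecule made from the two partners.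

For both members, the right-hand side has two bonds the left-hand side lacks: C8-N7 forms and C9-O1 forms. No pair of bonded atoms comes apart. C8-C3, C5-C9 and N7-O1 each drop to a single bond, and C3-C5 rises to a double bond. A six-membered ring closes through C8, N7, O1, C9, C5 and C3, and the ring oxygen bridges C8 and C9.

The changed group sits on C8 on both sides, directly on an atom whose bonds change. C9, the other carbon taking a new bond, is two bonds from C8 through the ring oxygen.

A difference of 1.0 kcal/mol or less is too close to call; above that, the lower reaction energy is the more negative or less positive one; only the level changes; the reaction energies stay electronic and in the gas phase; reactants and products keep the structures optimised at B3LYP-D3(BJ)/def2-SVP, at whichever level their energy is computed; either member's reaction energy is a difference between the separate, relaxed molecules of the two sides: right-hand side less left-hand side.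

For the reaction energy at B3LYP/def2-SVP the calculation returns 3.1 kcal/mol for the ethyl member and 2.0 kcal/mol for the chloro member; the difference comes to 1.1 kcal/mol, and the lower value belongs to the chloro member.

Taken at B3LYP-D3(BJ)/def2-SVP, the reaction energy is -3.8 kcal/mol in the ethyl member's case and -4.1 kcal/mol in the chloro member's; with a difference of 0.3 kcal/mol no lower member is named.

Subtracting the ethyl member's reaction energy from the chloro member's gives the energy of a formal exchange: the chloro member's reaction forwards, the ethyl member's backwards.

On going from B3LYP/def2-SVP to B3LYP-D3(BJ)/def2-SVP the reaction energy of the ethyl member shifts by -6.9 kcal/mol, the one of the chloro member by -6.1 kcal/mol; the difference reads -1.1 kcal/mol at B3LYP/def2-SVP and -0.3 kcal/mol at B3LYP-D3(BJ)/def2-SVP and so changes by 0.8 kcal/mol.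

Within the class (1,499 counted pairs from 1,358 reactions), a pair's difference changes by a median of 0.4 kcal/mol, against 6.8 kcal/mol for a reaction energy alone, both as sizes; in eight pairs out of ten the change is 1.3 kcal/mol or less; a lower member can be named at B3LYP/def2-SVP in 1,148 pairs: at B3LYP-D3(BJ)/def2-SVP the same member is lower in 1,013, the other in 6, and the call is too close in 129; the pairs counted for the class include this pair.

Looking ahead to the next pair of this class, the difference at B3LYP/def2-SVP is kept as the estimate at B3LYP-D3(BJ)/def2-SVP, with 1.3 kcal/mol either way covering eight cases out of ten; of the 1,148 ranked pairs the ranking survives in 1,013; one reaction energy alone shifts by 6.8 kcal/mol in the median, at least double the 0.4 kcal/mol of a difference; agreement between the two settings is counted; the accuracy of either level is a separate matter.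

For this pair the rule is off by 0.8 kcal/mol, a miss within the 1.3 kcal/mol that covers eight pairs in ten; the chloro member lies lower at B3LYP/def2-SVP, while at B3LYP-D3(BJ)/def2-SVP no lower member can be named.

How often such an estimate holds was counted on some computed cases of the class; for further cases it may hold less often.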